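Frontier orbitals to begin with, for the two molecules of this step. Partner A is `C[N:2]=[C:10]=[N:9]c1cccnc1`, which bears N2, N9 and C10, and partner B is `[O:3]=[CH:8][OH:4]`, which bears H4, O3, O4 and C8. Partner A has the HOMO of partner A at -6.4 eV at B3LYP-D3(BJ)/def2-SVP and the LUMO of partner A at -1.1 eV at B3LYP-D3(BJ)/def2-SVP. Partner B has the HOMO of partner B at -8.0 eV at B3LYP-D3(BJ)/def2-SVP and the LUMO of partner B at -0.1 eV at B3LYP-D3(BJ)/def2-SVP. Which filled orbital sits closer to the other partner's empty one? The gap from the HOMO of partner A to the LUMO of partner B at B3LYP-D3(BJ)/def2-SVP, 6.3 eV, is smaller than the gap from the HOMO of partner B to the LUMO of partner A at B3LYP-D3(BJ)/def2-SVP, 6.9 eV.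

Now the step as drawn: `C[N:2]=[C:10]=[N:9]c1cccnc1.[O:3]=[CH:8][OH:4]>>C/[N:2]=[C:10](/[NH:9]c1cccnc1)[O:3][CH:8]=[O:4]`. As drawn, from left to right, this step is an addition of a carboxylic acid to a carbodiimide over a ring of six, giving the O-acylisourea.

Reading the drawing: C10 is the central carbon, double-bonded on one side to N2, which carries a methyl group, and on the other to N9, which carries a pyridine ring. In partner B, O3 is the doubly bonded oxygen and O4 is the oxygen holding H4. Going round the reacting atoms, the chain runs H4, O4, C8, O3, C10, N9. N9-H4 and C10-O3 form, and O4-H4 breaks. Along the way O3-C8 drops to a single bond, C8-O4 rises to a double bond, and N9-C10 drops to a single bond. Open questions for my later self: is there an intermediate on the way? How far has each bond come at the saddle point? How high is the climb, and where does the step end?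

The path has a single stage. The optimised saddle point has lengths of 1.21 Å for N9-H4 and 2.06 Å for C10-O3 and 1.29 Å for O4-H4 at the transition state. For comparison, the ends of the path have O4-H4 at 1.00 Å at the reactant end of the path, N9-H4 at 1.02 Å at the product end of the path and C10-O3 at 1.42 Å.

How far along is each bond? Note on terms: by bond order is meant the Wiberg bond order in the IAO basis, by charge the IAO charge, at B3LYP-D3(BJ)/def2-SVP. N9-H4 has covered 55% of the way to its product bond order at the transition state, and O4-H4 has covered 55% of the way to its product bond order. C10-O3 has covered 28% of the way to its product bond order. Along the path O4-H4 and N9-H4 change together. The bond order of C10-O3 at the transition state, 0.25, is smaller than that of N9-H4, 0.51. The three forming and breaking bonds have made 46% of their change in bond order on average at the transition state. On the whole path, the transition state is central.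

Energies now. The setting, unless another is named: electronic energy, ωB97X-D/def2-TZVP//B3LYP-D3(BJ)/def2-SVP, the gas phase, with a barrier measured from the complex of the two partners. What does it cost to bend each partner into its saddle-point shape? The electronic distortion energy of partner A at B3LYP-D3(BJ)/def2-SVP in the gas phase, 15.9 kcal/mol, is smaller than that of partner B, 32.7 kcal/mol. Against that cost stands an electronic interaction energy of -47.1 kcal/mol between the two distorted partners at the transition state at B3LYP-D3(BJ)/def2-SVP in the gas phase.

How high is the climb? The calculation gives a barrier of 18.4 kcal/mol above the complex of the two partners, in electronic energy at ωB97X-D/def2-TZVP//B3LYP-D3(BJ)/def2-SVP in the gas phase. And where does the step end? The path closes with a -4.8 kcal/mol reaction energy between the minima at the two ends of the path, in electronic energy at ωB97X-D/def2-TZVP//B3LYP-D3(BJ)/def2-SVP in the gas phase.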